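`c1ccc([N-:9][N+:7]#[CH:2])cc1.O=[N+]([O-])[CH:5]=[CH2:4]>>O=[N+]([O-])[C@@H:5]1[CH:2]=[N:7][N:9](c2ccccc2)[CH2:4]1`

`c1ccc([N-:9][N+:7]#[CH:2])cc1.C[CH:5]=[CH2:4]>>C[C@H:5]1[CH:2]=[N:7][N:9](c2ccccc2)[CH2:4]1`

One class holds both reactions shown: taken from left to right as drawn, either one is a 1,3-dipolar cycloaddition of a nitrile imine to an alkene.

A nitro group on C5 in the nitro member stands as a methyl group on C5 in the methyl member, and that is the one difference between the two reactions as drawn. On the left-hand side of each reaction stand two molecules. One is the same in both: a nitrile imine with the chain C2, N7, N9, a phenyl ring on N9, a positive formal charge on N7 and a negative one on N9. The other is an alkene whose double bond joins C5 to the methylene end C4. On the right-hand side of each stands one molecule, a five-membered ring of C2, C5, C4, N9 and N7, with no formal charges in the ring. Two bonds are new in both reactions: C2-C5 and N9-C4. No bond is gone outright. C5-C4 drops to a single bond, and C2-N7, triple on the left-hand side, is double on the right-hand side. The nitrogen of the nitro group and the carbon of the methyl group are each bonded directly to C5, an atom whose bonds change. On the left-hand side C5 is a carbon of the double bond; on the right-hand side it is the ring carbon bonded to C2 and C4.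

Which member has the lower, that is the more negative, reaction energy is said only for differences above 1.0 kcal/mol; a reaction energy is, for both members, the difference between the separate, relaxed molecules of the two sides, left-hand side subtracted from right-hand side; the structures of reactants and products were optimised once, in the gas phase, and both media use them; what is compared throughout is the electronic reaction energy at B3LYP-D3(BJ)/def2-SVP. The nitro member's reaction energy in the gas phase amounts to -65.0 kcal/mol, the methyl member's to -63.7 kcal/mol; the two differ by 1.3 kcal/mol, with the nitro member the lower. In a conductor-like polarizable continuum model of toluene the reaction energy of the nitro member is -64.0 kcal/mol and that of the methyl member -63.3 kcal/mol: too close to call, the difference being 0.7 kcal/mol. The difference, the methyl member's reaction energy less the nitro member's, is what a formal exchange would cost or give: the methyl member's reaction forwards together with the nitro member's backwards. The step from the gas phase to the conductor-like model of toluene changes the reaction energy of the nitro member by +1.0 kcal/mol and that of the methyl member by +0.4 kcal/mol; with its sign, the difference is +1.3 kcal/mol before and +0.7 kcal/mol after the change, 0.6 kcal/mol apart. From 178 reactions of this class 149 pairs were formed and counted: the median shift of a reaction energy is 0.7 kcal/mol in size, the median change of a difference 0.4 kcal/mol; eight in ten differences change by 0.6 kcal/mol or less; ranking is possible in the gas phase for 101 pairs: in the conductor-like model of toluene the ranking comes out the same in 92, opposite in none, too close to call in 9; that count includes this pair. On a further pair from this class, no correction is applied: the difference in the gas phase is taken over in the conductor-like model of toluene, and eight times out of ten that misses by 0.6 kcal/mol or less; the lower member stays the lower in 92 of 101 pairs that can be ranked; for a single reaction energy the median shift is 0.7 kcal/mol, above the difference's 0.4 kcal/mol yet under two times that; the 0.6 kcal/mol reflects how the differences scatter, not how accurate the continuum model is. The rule, applied to this pair, misses by 0.6 kcal/mol, within the 0.6 kcal/mol allowed; the ranking that can be given in the gas phase, with the nitro member lower, is too close to call in the conductor-like model of toluene.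

How often such an estimate holds was counted on some computed cases of the class; for further cases it may hold less often.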